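Student: Which bonds change when nitrous oxide meets this alkyne, and how high is the barrier of the step?

Tutor: Look at what the drawing puts on the reacting atoms: `[N-:9]=[N+:4]=[O:5].C[C:7]#[C:8]c1ccccc1Cl>>C[c:7]1[n:9][n:4][o:5][c:8]1-c1ccccc1Cl`. As drawn, from left to right, this step is a 1,3-dipolar cycloaddition of nitrous oxide to an alkyne. The alkyne carries two different groups on its triple bond. C7 bears a methyl group, and C8 bears a phenyl ring whose chlorine stands on the ring carbon next to the one joined to C8. Nitrous oxide is a chain of three atoms, N9, N4 and O5, with a formal negative charge on N9 and a formal positive charge on N4, the middle atom. Its two end atoms, N9 and O5, carry no substituent. Two bonds form: O5-C8 joins the oxygen end to the carbon with the aryl group, and N9-C7 joins the nitrogen end to the carbon with the methyl group. O5-N4, drawn double in nitrous oxide, drops to a single bond, and C7-C8, drawn triple in the alkyne, drops to a double bond. What is new in the product is a five-membered ring of C7, N9, N4, O5 and C8, with C7-C8 and N4-N9 as ring bonds and no formal charge left. C7 now bears N9, and C8 bears O5.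

One level throughout, B3LYP-D3(BJ)/def2-SVP, gas phase, geometries and harmonic frequencies included; in this class two molecules meet at the saddle point; each barrier is taken from the separated molecules. The energy that vibrations keep at absolute zero, the zero-point energy, differs between starting point and saddle point: that difference is added to the electronic barrier. The correction of +0.6 kcal/mol carries this step's electronic barrier, 24.5 kcal/mol, to the barrier with zero-point energy, 25.1 kcal/mol. 119 steps counted for the class: a median correction of +0.6 kcal/mol, four in five between +0.5 kcal/mol and +0.7 kcal/mol; this step's correction lies inside that range. Once 0.6 kcal/mol was added, the electronic barrier came within the margin, 0.1 kcal/mol, of the barrier with zero-point energy in at least four of five counted steps; estimate a further step likewise. Here: 25.1 kcal/mol by the sum, 25.1 kcal/mol by the calculation: 0.0 kcal/mol apart, inside the margin.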